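Which bonds change in `FC(F)(F)[C:2]#[N+:9][O-:7].CO[C@@H](C)[CH:8]=[O:5]>>CO[C@@H](C)[C@H:8]1[O:7][N:9]=[C:2](C(F)(F)F)[O:5]1`, and what does the calculation give for its barrier?

As drawn, from left to right, this step is a 1,3-dipolar cycloaddition of a nitrile oxide to a carbonyl group.

C2-O5 and O7-C8 have to be made, and no atom leaves either molecule. C2-N9 drops from a triple to a double bond, and O5-C8 drops to a single bond. In the nitrile oxide, C2 carries the trifluoromethyl group and is joined to N9, which bears a formal positive charge; O7, bonded to N9, bears a formal negative charge. The partner is an aldehyde: C8 bears one hydrogen and O5, and its remaining bond goes to a carbon that carries a methoxy group, a methyl group and a hydrogen and is a stereocentre as drawn. The product has no formal charges. In it, C2 holds the trifluoromethyl group, O5 and N9, while C8 holds a hydrogen, O5, O7 and the methoxy-bearing carbon, and is a new stereocentre as drawn. The drawn product ring has five atoms, in the sequence C8, O7, N9, C2, O5.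

Every structure stays as optimised in the gas phase; a solvent model changes the energy alone; a barrier is counted from the separated molecules; the level is B3LYP-D3(BJ)/def2-SVP throughout, and the kind of energy is electronic. This step's barrier stands at 11.2 kcal/mol in the gas phase and at 13.8 kcal/mol in a conductor-like polarizable continuum model of acetonitrile; that makes a shift of +2.6 kcal/mol. Among the steps counted for the class, 72 in all, the shifts centre on a median of +2.8 kcal/mol, with eight of ten inside +2.3 kcal/mol to +3.5 kcal/mol; this step is one of the counted; it lies within that span. As for a further step of this class, the barrier in the conductor-like model of acetonitrile is estimated as the one in the gas phase plus 2.8 kcal/mol, plus or minus 0.7 kcal/mol, the farthest that the span runs from its median; that margin is on the change of medium alone. Worked through for this step, 11.2 kcal/mol plus 2.8 kcal/mol equals 14.0 kcal/mol; in the conductor-like model of acetonitrile the calculation finds 13.8 kcal/mol, a distance of 0.2 kcal/mol, inside the margin; without the 2.8 kcal/mol of the rule the gap is 2.6 kcal/mol.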